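Start with the groups on the ring in `C[n:7]1[n:2][c:4](-c2ccccc2F)[o:5][c:9]1=O>>C[N-:7][N+:2]#[C:4]c1ccccc1F.O=[C:9]=[O:5]`: a methyl group sits on N7, a phenyl ring bearing fluorine on the carbon next to its point of attachment sits on C4, and an exocyclic carbonyl oxygen sits on C9. The step drawn here, read from left to right, is a loss of carbon dioxide from a 1,3,4-oxadiazol-2(3H)-one to a nitrile imine.

The reactant, `C[n:7]1[n:2][c:4](-c2ccccc2F)[o:5][c:9]1=O`, is a five-membered ring whose atoms run N7, N2, C4, O5, C9 and back to N7. N2 carries no substituent and no hydrogen. O5 is the ring oxygen and stands between C4 and C9. C9 is the carbonyl carbon, bonded to N7 and O5 as well as to its exocyclic oxygen. C4 is the ring carbon with the aryl group, bonded to N2 and O5. The reactant as drawn is neutral and has no formal charges.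

Two bonds break: C4-O5 and N7-C9. These are the ring bonds on either side of the O5 and C9 pair, so the ring opens in two places and that pair leaves as one fragment, with the exocyclic oxygen still on C9. C9-O5 rises to a double bond, and C9 now bears two double bonds to oxygen in `O=C=O`. The other fragment, `C[N-:7][N+:2]#[C:4]c1ccccc1F`, is an open chain in which N2 and N7 stay bonded to each other. What is new in it is the triple bond between C4 and N2, a formal positive charge on N2 and a formal negative charge on N7.

Geometries from B3LYP-D3(BJ)/def2-SVP; on them electronic energies in the gas phase, barriers from the reactant at its lowest located minimum. The barrier of this step: 53.0 kcal/mol at B3LYP-D3(BJ)/def2-SVP; 50.1 kcal/mol at B3LYP-D3(BJ)/def2-TZVP; the move, -2.9 kcal/mol. That move has a median of -2.7 kcal/mol in its class (82 steps computed alike) and runs from -3.3 kcal/mol to -2.5 kcal/mol in eight of ten: this step lies inside that span. A next step of this class computed alike: its barrier at B3LYP-D3(BJ)/def2-SVP plus the class's median, give or take 0.6 kcal/mol, is what to expect at B3LYP-D3(BJ)/def2-TZVP: it held in eight of ten or more of these steps. For this step the sum is 50.3 kcal/mol and the barrier at B3LYP-D3(BJ)/def2-TZVP 50.1 kcal/mol: 0.2 kcal/mol apart, within the allowance; with nothing added the two barriers lie 2.9 kcal/mol apart; this step is one of the 82 steps counted. B3LYP-D3(BJ)/def2-TZVP puts this step's barrier too low: on the same geometries ωB97M-V/def2-TZVP gives 59.2 kcal/mol.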